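Which bonds have to be made and broken here, and between which named atoms? You read them off the reaction as drawn: `C[CH:5](C)[CH3:7].[H]/[N:6]=[CH:1]/N>>C[C:5](C)=[CH2:7].N[CH2:1][NH2:6]`. The steps of one class all share one pattern of changing bonds between the same elements; in this step a carbon-hydrogen bond forms, a hydrogen-nitrogen bond forms, two carbon-hydrogen bonds break, a carbon-carbon single bond becomes a double bond and a carbon-nitrogen double bond becomes a single bond; the members are steps that start from two molecules, taken from a public data set and computed anew. The sorting looks at the changing bonds and at which of them share an atom, at nothing beyond in the molecules; the members hold up to 9 non-hydrogen atoms.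

Now take the two molecules one at a time. What is on the left? The alkane is isobutane. Its carbon C5 carries the hydrogen H5, two methyl groups and a third methyl carbon, C7, and C7 carries H7 along with two further hydrogens. The partner is formamidine. Its carbon C1 bears one hydrogen and an amino group and is double-bonded to N6, and N6 bears one hydrogen.

Where does each reacting hydrogen end up? H5 starts on C5: C5-H5 breaks and H5-C1 forms. H7 starts on C7: C7-H7 breaks and H7-N6 forms. What do the heavy atoms do? C5-C7 rises to a double bond, and C1-N6 drops to a single bond. At the saddle point, the reacting atoms C5, H5, C1, N6, H7 and C7 form a ring of six atoms.

And what is new on the right? You now have isobutene, with its methylene end at C7, and methanediamine, in which C1 bears two hydrogens and two amino groups, N6 being the nitrogen of one of them.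

In this class two molecules meet at the saddle point; level, geometries and harmonic frequencies: B3LYP-D3(BJ)/def2-SVP; ideal gases, 298.15 K, 1 atm each; barriers count from the separated molecules. Zero-point energy, thermal enthalpy and entropy all change on the way up; the first two changes, and minus the temperature times the third, make the electronic barrier a free energy of activation. This step has an electronic barrier of 50.3 kcal/mol; in free energy it stands at 58.5 kcal/mol: a correction of +8.2 kcal/mol. The entropy term alone comes to +12.1 kcal/mol: at the saddle point two molecules move as one unit, and free motion has turned into vibration. The class is counted over 43 steps: their median correction is +8.6 kcal/mol, and four in five of them fall between +7.4 kcal/mol and +9.4 kcal/mol; the step told here lies inside that range. For a further step of the class: its electronic barrier plus 8.6 kcal/mol, margin 1.2 kcal/mol: enough in at least four of five counted steps. Here: 50.3 kcal/mol plus 8.6 kcal/mol makes 58.9 kcal/mol, against 58.5 kcal/mol computed: 0.4 kcal/mol apart, inside the margin. With the geometries unchanged, a better level, ωB97M-V/def2-TZVP, gives this step an electronic barrier of 59.1 kcal/mol.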